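Which bonds have to be made and broken in `C[C:6](=O)[O:9]/[C:8](C)=[CH:5]\[C:3](C)=[N:7]\C(F)(F)F>>C[C:6](=O)[N:7](C(F)(F)F)/[C:3](C)=[CH:5]\[C:8](C)=[O:9]`? N7-C6 has to form and O9-C6 has to break. The step drawn here, read from left to right, is a 1,5-shift of an acyl group from oxygen to nitrogen. What are you looking at on the left? An open chain. An acetyl group, C6 with its methyl group and its doubly bonded oxygen, sits on O9, and O9 sits on C8. C8 carries a methyl group and a double bond to C5, which bears one hydrogen. C5 is joined by a single bond to C3, and C3 carries a methyl group and a double bond to N7, whose remaining partner is a trifluoromethyl group. What happens along the chain between N7 and O9? N7-C3 drops to a single bond, C3-C5 rises to a double bond, C5-C8 drops to a single bond, and C8-O9 rises to a double bond. And what do you have on the right? Again an open chain, with `C[C:8](=[O:9])/[CH:5]=[C:3](/C)[N:7]([C:6](C)=O)C(F)(F)F` as its structure. N7 now holds three carbons, C6, C3 and the carbon of the trifluoromethyl group, and you can read C8 as a ketone carbon with its methyl group and O9 as its oxygen. A reaction energy is the difference between the reactant and the product, each at its lowest located minimum; the two levels differ in how the energy is computed, not in the structures: the geometries are those of B3LYP-D3(BJ)/def2-SVP; all energies are electronic energies in the gas phase. The reaction energy of this step is -2.8 kcal/mol at B3LYP-D3(BJ)/def2-SVP, -1.6 kcal/mol at ωB97M-V/def2-TZVP: a shift of +1.2 kcal/mol. Among the 156 steps counted for this class, shifts run from +0.7 kcal/mol to +3.4 kcal/mol in eight cases of ten, with a median of +2.6 kcal/mol; this step is among those counted and lies inside that span. Given a further step of the class, add 2.6 kcal/mol to its reaction energy at B3LYP-D3(BJ)/def2-SVP to estimate the one at ωB97M-V/def2-TZVP, usually to within 1.9 kcal/mol, as far as that span reaches from the median; that margin is on the change of level alone. This step by the rule: -2.8 kcal/mol plus 2.6 kcal/mol comes to -0.2 kcal/mol; the calculation at ωB97M-V/def2-TZVP has -1.6 kcal/mol; the difference, 1.4 kcal/mol, is inside the margin.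

How often such an estimate holds was counted on some computed cases of the class; for further cases it may hold less often.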